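`Br/[CH:3]=[CH:9]/[CH:8]=[CH2:1].O=C(C(F)(F)F)[CH:5]=[CH2:6]`

Two bonds have to be made in this reaction and none has to be broken: C1-C6 closes one side of the new ring and C3-C5 closes the other. Within the chain of the diene, C8-C9 rises to a double bond, C1-C8 drops to a single bond and C9-C3 drops to a single bond, and in the alkene partner C6-C5 drops to a single bond. The bromo member serves as the example: `Br/[CH:3]=[CH:9]/[CH:8]=[CH2:1].O=C(C(F)(F)F)[CH:5]=[CH2:6]>>O=C(C(F)(F)F)[C@@H:5]1[C@@H:3](Br)[CH:9]=[CH:8][CH2:1][CH2:6]1`. In each of the six members the reacting atoms form a ring of six atoms at the transition state. The partner `[CH2:6]=[CH:5]C(=O)C(F)(F)F` stays the same throughout, with C5 bearing a carbonyl carbon that carries a trifluoromethyl group. What changes is the group on C3, an end carbon of the diene and one of the two atoms of the new bond C3-C5. The varied group sits directly on a reacting atom. In the product it stands on the ring carbon next to C5. Three dienes attach a halogen to C3: the bromo member `C=C/C=C/Br`, the chloro member `C=C/C=C/Cl` and the fluoro member `C=C/C=C/F`. Two attach a carbon: the methyl member `C=C/C=C/C` and the cyano member `C=C/C=C/C#N`, whose carbon is triple-bonded to nitrogen. The nitro member `C=C/C=C/[N+](=O)[O-]` attaches a nitrogen with a formal positive charge, and one of its two oxygens carries a formal negative charge.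

How high is the climb to the transition state for each? What follows is electronic energy at ωB97M-V/def2-TZVP on geometries from B3LYP-D3(BJ)/def2-SVP in the gas phase wherever nothing else is named, with each barrier counted from the separated molecules. The members are compared by their exo transition states, and the endo ones are left out. For the methyl and chloro dienes, the barrier in electronic energy above the separated molecules at ωB97M-V/def2-TZVP//B3LYP-D3(BJ)/def2-SVP in the gas phase for the methyl member, 13.4 kcal/mol, is lower than that for the chloro member, 14.8 kcal/mol. The fluoro and cyano dienes form a second pair, in which the barrier in electronic energy above the separated molecules at ωB97M-V/def2-TZVP//B3LYP-D3(BJ)/def2-SVP in the gas phase for the fluoro member, 14.2 kcal/mol, is lower than that for the cyano member, 16.7 kcal/mol. A third pair sets the bromo diene beside the nitro diene: the barrier in electronic energy above the separated molecules at ωB97M-V/def2-TZVP//B3LYP-D3(BJ)/def2-SVP in the gas phase for the nitro member, 16.5 kcal/mol, is higher than that for the bromo member, 15.1 kcal/mol. Across all six the calculation finds a range of 3.3 kcal/mol between the lowest and the highest value of the barrier in electronic energy above the separated molecules at ωB97M-V/def2-TZVP//B3LYP-D3(BJ)/def2-SVP in the gas phase in the series.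

How far have the two new bonds come at the saddle point? The bond orders are of Wiberg's kind, in the IAO basis and the charges are IAO charges, at B3LYP-D3(BJ)/def2-SVP. The transition state is early in all six members. The two forming bonds have made 32% of their change in bond order on average at the transition state of the methyl member, and the two forming bonds have made 34% of their change in bond order on average at the transition state of the nitro member. Which of the two bonds has come further? C1-C6 is further along than C3-C5 at the transition state of the nitro member, and at the transition state of the methyl member, C3-C5 is less advanced than C1-C6. How evenly do they change? Here the calculation finds a synchronicity of 0.49 at the transition state of the methyl member and a synchronicity of 0.66 at the transition state of the nitro member.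

Now the charges, member by member, on C3. Among the three halogen members the calculation places a charge of -0.18 e on C3 at the transition state of the bromo member, a charge of -0.12 e on C3 at the transition state of the chloro member and a charge of 0.19 e on C3 at the transition state of the fluoro member. The other three members carry a charge of -0.08 e on C3 at the transition state of the nitro member, a charge of -0.06 e on C3 at the transition state of the methyl member and a charge of -0.16 e on C3 at the transition state of the cyano member. Does the charge on C3 go along with the barrier?

Among the six members, in six of the eight pairs that differ in both, the lower barrier in electronic energy above the separated molecules at ωB97M-V/def2-TZVP//B3LYP-D3(BJ)/def2-SVP in the gas phase goes with the more positive charge on C3 at the transition state, in the other two with the more negative; in two further pairs the barrier differs though that charge does not.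

Now the charges on C5, the other atom of the new bond. In rising order of the charge on C5 at the transition state: the fluoro member, -0.24 e, and the methyl member, -0.24 e, and the bromo member, -0.23 e, and the chloro member, -0.23 e, about the same; the cyano member, -0.20 e, and the nitro member, -0.19 e, about the same. Does the charge on C5 go along with the barrier?

Among the six members, in every pair that differs in both, the lower barrier in electronic energy above the separated molecules at ωB97M-V/def2-TZVP//B3LYP-D3(BJ)/def2-SVP in the gas phase goes with the more negative charge on C5 at the transition state; in two further pairs the barrier differs though that charge does not.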